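In `[N-:7]=[N+:5]=[O:1].COC(=O)[C:6](NC(C)=O)=[CH2:3]>>COC(=O)[C@:6]1(NC(C)=O)[N:7]=[N:5][O:1][CH2:3]1`, an ester group and the nitrogen of an acetyl amide sit on C6, and C3, its partner in the double bond, is a bare methylene end with two hydrogens. In the other molecule, no substituent sits on the chain of N7, N5 and O1: N7 at one end carries the formal negative charge, N5 in the middle carries the formal positive charge, and O1 stands at the other end.

The step drawn here, read from left to right, is a 1,3-dipolar cycloaddition of nitrous oxide to an alkene.

What does each molecule bring? Nitrous oxide brings its three-atom chain, with a double bond drawn between N7 and N5 and another between N5 and O1. The alkene brings the double bond between C3 and C6. C6 is also joined to the carbonyl carbon of the methyl ester and to the amide nitrogen, which bears one hydrogen and the acetyl group.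

Which atoms meet? The two ends of the chain meet the two ends of the double bond. O1-C3 forms at the methylene end. N7-C6 forms at the substituted end. Two bonds form and none breaks.

What becomes of the bonds already there? O1-N5 drops to a single bond. C3-C6 drops to a single bond. Between N7 and N5, a double bond is drawn on both sides of the arrow.

What stands at the saddle point? There the reacting atoms O1, C3, C6, N7 and N5 form a ring of five atoms.

What is new in the product? It is a neutral ring of five atoms, with no formal charges left. C3 now bears O1, and C6 now bears N7 beside its ester group and amide nitrogen, which gives C6 four different neighbours.

Both barriers count from the separated molecules, at B3LYP-D3(BJ)/def2-SVP in the gas phase, with geometries and harmonic frequencies of that level; in this class two molecules meet at the saddle point. Added here is the change in zero-point energy, the energy that a molecule's vibrations keep even at absolute zero. A correction of +0.6 kcal/mol leads from 26.3 kcal/mol in electronic energy to 26.9 kcal/mol with zero-point energy. Over 76 counted reactions of the class: a median of +0.8 kcal/mol, +0.5 kcal/mol to +1.1 kcal/mol for four in five. What to try on a further reaction of the class: add 0.8 kcal/mol, allow a margin of 0.3 kcal/mol; at least four cases in five stayed inside that. For this reaction the sum is 27.1 kcal/mol, the computed barrier 26.9 kcal/mol: a gap of 0.2 kcal/mol, inside the margin.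

How often such an estimate holds was counted on some computed cases of the class; for further cases it may hold less often.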